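We start at the reactant end of the path, with the two partners on the board as drawn: `N#Cc1cc[nH:4]c(=[S:9])c1.[OH2:2]>>N#Cc1cc[n:4]c([SH:9])c1.[OH2:2]`. The step drawn here, read from left to right, is a tautomerisation by a 1,3-proton shift over one relay molecule. Let us read the left side slowly. There is a six-membered ring that bears a cyano group. The ring nitrogen N4 carries the hydrogen H4, and the neighbouring ring carbon is doubly bonded to the sulfur S9. A single ring carbon links N4 and S9. Beside the ring stands one water molecule, with its oxygen O2 and, among its two hydrogens, H2.

Now the right side. N4 carries no hydrogen, S9 carries the former H2 and is singly bonded to the ring, and O2 holds the former H4 in place of H2. The water molecule comes out as a water molecule, with a different hydrogen. So four bonds are on the board: H4-N4 and O2-H2 break, H4-O2 and S9-H2 form.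

We need a common footing for the energies. Barriers are counted from the complex of the two partners; unless something else is named they are given in electronic energy, in a conductor-like polarizable continuum model of water, at B3LYP-D3(BJ)/ma-def2-SVP (with p functions on hydrogen); the geometries were optimised in that medium too. We also want a measure for each of the four bonds. Bond orders are Wiberg bond orders in the IAO basis.

Let us keep our eyes on H4, between N4 and O2, and on H2, between O2 and S9. In the calculation, 25% of the way along the stretch of the path in which the bonds change the electronic energy at B3LYP-D3(BJ)/ma-def2-SVP (with p functions on hydrogen) in a conductor-like polarizable continuum model of water lies 4.9 kcal/mol above the complex of the two partners; H4-O2 measures 1.54 Å (bond order 0.17), S9-H2 measures 1.96 Å (0.19), H4-N4 measures 1.06 Å (0.71), O2-H2 measures 1.00 Å (0.70).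

How high does the path go? The climb comes out as a barrier of 16.7 kcal/mol above the complex of the two partners, in electronic energy at B3LYP-D3(BJ)/ma-def2-SVP (with p functions on hydrogen) in a conductor-like polarizable continuum model of water. Beside it stands a barrier of 17.2 kcal/mol above the complex of the two partners, in electronic energy at ωB97M-V/def2-TZVP//B3LYP-D3(BJ)/ma-def2-SVP (with p functions on hydrogen) in a conductor-like polarizable continuum model of water.

Where on the stretch does the transition state lie? The transition state lies at 52% of the stretch of the path in which the bonds change. And how far have the four bonds come at that point? Early or late is judged here by the bond orders: on average the four forming and breaking bonds have come 63% of their way at the transition state (early under 40%, late over 60%), which makes it late; the place on the way, in per cent of the stretch, is a second measure.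

Do the two bonds at H4 change together or one after the other? Along the path H4-O2 and H4-N4 change together. Where do the two bonds at H2 reach the midpoint of their change? S9-H2 reaches half of its change at 53% of the stretch of the path in which the bonds change, and O2-H2 reaches half of its change at 53% of that stretch. At the transition state itself, how do H4-N4 and S9-H2 stand to each other? At the transition state, H4-N4 is further along than S9-H2.

Now we look again at the former H4 on O2 and at the former H2 on S9. Along the computed path, 74% of the way along the stretch of the path in which the bonds change the electronic energy at B3LYP-D3(BJ)/ma-def2-SVP (with p functions on hydrogen) in a conductor-like polarizable continuum model of water lies 12.4 kcal/mol above the complex of the two partners; H4-O2 measures 1.00 Å (bond order 0.70), S9-H2 measures 1.39 Å (0.82), H4-N4 measures 1.67 Å (0.18), O2-H2 measures 1.61 Å (0.15).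

At 74% of that stretch the path is not yet at its end: the energy there lies 3.2 kcal/mol above the minimum at the product end of the path. The calculation gives a reaction energy of 9.2 kcal/mol between the minima at the two ends of the path, in electronic energy at B3LYP-D3(BJ)/ma-def2-SVP (with p functions on hydrogen) in a conductor-like polarizable continuum model of water.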